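Left of the arrow stand a carbon carrying just two chlorines and a terminal alkyne with a quaternary carbon right next to it: `[Cl:2][C:5][Cl:4].CC(C)(c1ccccc1)[C:9]#[CH:1]>>CC(C)(c1ccccc1)[C:9]1=[CH:1][C@:5]1([Cl:2])[Cl:4]`. As drawn, from left to right, this step is an addition of a singlet carbene to an alkyne (a cyclopropene forms). Take the carbene, `[Cl:2][C:5][Cl:4]`. C5 is its one carbon, and as drawn it has two bonds, to Cl2 and to Cl4, with no hydrogen on it and no formal charge. Now the alkyne, `[CH:1]#[C:9]C(C)(C)c1ccccc1`. Its triple bond runs between C1 and C9, and these are the two carbons that react. C1 is the end of the chain and carries one hydrogen. C9 carries no hydrogen; its one substituent is the quaternary carbon, which holds two methyl groups and a phenyl group. That carbon is a neighbour of the reacting atoms and stays out of the bond changes, as do the methyl groups and the six-membered benzene ring. The two ends of the triple bond therefore differ as drawn: a hydrogen at C1, a carbon substituent at C9.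

C5 is the atom that both new bonds share: C5-C1 forms and C5-C9 forms, in the same step. C1 and C9 stay bonded to each other, going from the triple bond of the alkyne to a double bond. Cl2 and Cl4 stay on C5, each drawn as a single bond on both sides of the arrow. The two molecules become one; nothing leaves and no hydrogen moves. What is new in the product, `CC(C)([C:9]1=[CH:1][C:5]1([Cl:2])[Cl:4])c1ccccc1`, is a three-membered ring of C1, C5 and C9, with the double bond between C1 and C9 and both chlorines on C5.

Geometries from B3LYP-D3(BJ)/def2-SVP; on them electronic energies in the gas phase, barriers from the complex of the two partners. Counted from the separated molecules this step's barrier at B3LYP-D3(BJ)/def2-SVP is negative, -3.4 kcal/mol: the two first bind to a complex 6.8 kcal/mol below them, and the saddle point still lies below where they started; so the barriers here count from that complex. Keep basis-set superposition in mind: with a double-zeta basis, partners that sit close use each other's basis functions, so the complex and the saddle point both come out a few kcal/mol too low relative to the separated molecules. +3.4 kcal/mol: by so much this step's barrier moves from B3LYP-D3(BJ)/def2-SVP, 3.4 kcal/mol, to ωB97M-V/def2-TZVP, 6.8 kcal/mol. Over 111 steps of the class, computed alike, that change has a median of +3.5 kcal/mol; its middle eight tenths run from +2.4 kcal/mol to +5.5 kcal/mol: this step lies inside that span. Add the class's median to a barrier at B3LYP-D3(BJ)/def2-SVP: in eight of ten or more of these steps the sum lay within 2.0 kcal/mol of the barrier at ωB97M-V/def2-TZVP; on a next step of the class allow for as much. On this step itself 3.4 kcal/mol with the median added gives 6.9 kcal/mol, 0.1 kcal/mol from the 6.8 kcal/mol at ωB97M-V/def2-TZVP: within that allowance; with nothing added the two barriers lie 3.4 kcal/mol apart; this step is itself among the 111 steps counted.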